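Question: for the step `C[Si](C)(C)C[N:4]1[CH2:3][CH2:1][C:6]1=O>>C[Si](C)(C)C[N:4]=[C:6]=O.[CH2:3]=[CH2:1]`, which bonds change, and what correction and what margin belong to its barrier?

Nitrogen N4 bears a trimethylsilylmethyl group: a methylene carbon links N4 to a silicon atom, and that silicon carries three methyl groups. Carbon C6, next to N4, bears the carbonyl oxygen. C1 and C3 are methylene carbons with two hydrogens each. The one substituent on the ring stands at N4, and C1, C3 and C6 carry no carbon group outside the ring. As drawn, from left to right, this step is a [2+2] cycloreversion of a beta-lactam to an alkene and an isocyanate.

The reactant `C[Si](C)(C)C[N:4]1[CH2:3][CH2:1][C:6]1=O` contains a four-membered ring of N4, C3, C1 and C6, in that sequence around the ring. N4 has three single bonds, to C3, to C6 and to the methylene carbon of its substituent, and it carries no hydrogen. C6 has single bonds to N4 and C1 and a double bond to the oxygen. Each of the four atoms N4, C3, C1 and C6 has bonds that change in this step, while the trimethylsilylmethyl group stays on N4 and the oxygen stays on C6.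

Two bonds break, C1-C6 and C3-N4, and these two share no atom. The ring is gone in the products. C1-C3 rises to a double bond, and C1 and C3 make up the ethene `C=C`, each with its two hydrogens. N4-C6 rises to a double bond in the isocyanate `C[Si](C)(C)C[N:4]=[C:6]=O`, where N4 bears the trimethylsilylmethyl group and C6 bears two double bonds, to N4 and to the oxygen.

In this class one molecule passes through the saddle point; level, geometries and harmonic frequencies: B3LYP-D3(BJ)/def2-SVP, gas phase; both barriers count from the reactant at its lowest located minimum. Vibrations keep half a quantum each even at absolute zero: the zero-point energy; its change on the way to the saddle point goes into the barrier. In electronic energy 60.9 kcal/mol, with zero-point energy 57.3 kcal/mol: this reaction's correction comes to -3.6 kcal/mol. In the 43 reactions counted for this class the median correction is -3.3 kcal/mol, four in five from -3.5 kcal/mol to -2.5 kcal/mol. A margin of 0.8 kcal/mol around the electronic barrier less 3.3 kcal/mol took in at least four in five of these reactions: keep it for a further reaction. What the median correction gives here, 57.6 kcal/mol, misses the computed 57.3 kcal/mol by 0.3 kcal/mol: inside the margin.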